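Two bonds have to be made in this step, `Fc1ccccc1[C:2]#[N+:8][S-:3].C[C:9]#[C:4]Br>>C[c:9]1[c:2](-c2ccccc2F)[n:8][s:3][c:4]1Br`: C2-C9 and S3-C4, and no bond is drawn as breaking. Look at the left side with me. C2 carries the fluorophenyl group and is triple-bonded to N8, which bears a formal positive charge, while S3 bears the formal negative one. In the partner, C9 holds the methyl group and C4 holds the bromine, with a triple bond between them. On the right, the product has a five-membered ring.

As drawn, from left to right, this step is a 1,3-dipolar cycloaddition of a nitrile sulfide to an alkyne.

What, then, do you call the barrier of this step? Is it one number, or does it shift with the kind of energy you quote? And what happens when you change the method or the surroundings?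

You need a reference before any energy: the level is ωB97M-V/def2-TZVP//B3LYP-D3(BJ)/def2-SVP in the gas phase and the energies are given in electronic energy, unless something else is named; a barrier is counted from the separated molecules. From there, the calculation finds a 14.3 kcal/mol barrier in electronic energy above the separated molecules at ωB97M-V/def2-TZVP//B3LYP-D3(BJ)/def2-SVP in the gas phase.

Now walk through the kinds of energy, starting from that bare electronic value. Switch on zero-point motion and you have a 14.9 kcal/mol barrier in electronic energy with zero-point energy above the separated molecules at ωB97M-V/def2-TZVP//B3LYP-D3(BJ)/def2-SVP in the gas phase. The next stop is a 14.7 kcal/mol barrier in enthalpy above the separated molecules at ωB97M-V/def2-TZVP//B3LYP-D3(BJ)/def2-SVP in the gas phase.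

What is a free energy of activation? It is the work needed, at a given temperature and pressure, to bring the reactants up to the saddle point, with their thermal motion counted in.

For this step you get a 26.4 kcal/mol barrier in free energy (harmonic, 1 atm) above the separated molecules at ωB97M-V/def2-TZVP//B3LYP-D3(BJ)/def2-SVP in the gas phase. Give the low modes their other treatment and you read a 27.4 kcal/mol barrier in free energy (low modes after Grimme, 1 atm) above the separated molecules at ωB97M-V/def2-TZVP//B3LYP-D3(BJ)/def2-SVP in the gas phase. And the standard state? Change that and you meet a 24.5 kcal/mol barrier in free energy (harmonic, 1 M) above the separated molecules at ωB97M-V/def2-TZVP//B3LYP-D3(BJ)/def2-SVP in the gas phase. With both changes in place, you arrive at a 25.5 kcal/mol barrier in free energy (low modes after Grimme, 1 M) above the separated molecules at ωB97M-V/def2-TZVP//B3LYP-D3(BJ)/def2-SVP in the gas phase.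

Now for the method itself: what do other levels give? Keeping the structures of the saddle point and of the minima on both sides as B3LYP-D3(BJ)/def2-SVP gave them, the barrier in electronic energy above the separated molecules in the gas phase is 10.5 kcal/mol at B3LYP-D3(BJ)/def2-SVP, 19.6 kcal/mol at B3LYP/6-31G(d), 16.6 kcal/mol at M06-2X/def2-TZVP, 14.7 kcal/mol at ωB97X-D/def2-SVP and 14.3 kcal/mol at ωB97M-V/def2-TZVP.

You can also read these as shifts against the level that produced the geometry. In electronic energy in the gas phase, the change from B3LYP-D3(BJ)/def2-SVP to B3LYP/6-31G(d)//B3LYP-D3(BJ)/def2-SVP raises the barrier, counted from the separated molecules, by 9.1 kcal/mol. In electronic energy in the gas phase, the change from B3LYP-D3(BJ)/def2-SVP to M06-2X/def2-TZVP//B3LYP-D3(BJ)/def2-SVP raises the barrier, counted from the separated molecules, by 6.1 kcal/mol. In electronic energy in the gas phase, the change from B3LYP-D3(BJ)/def2-SVP to ωB97X-D/def2-SVP//B3LYP-D3(BJ)/def2-SVP raises the barrier, counted from the separated molecules, by 4.2 kcal/mol.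

What about a continuum around the molecules? Going from the gas phase to a conductor-like polarizable continuum model of acetonitrile at B3LYP-D3(BJ)/def2-SVP, in electronic energy, raises the barrier, counted from the separated molecules, by 1.8 kcal/mol, while going from the gas phase to the SMD (solvation model based on density) continuum model of acetonitrile at B3LYP-D3(BJ)/def2-SVP, in electronic energy, raises the barrier, counted from the separated molecules, by 2.1 kcal/mol. Ask the same question for the other solvent. Going from the gas phase to a conductor-like polarizable continuum model of toluene at B3LYP-D3(BJ)/def2-SVP, in electronic energy, moves the barrier, counted from the separated molecules, by 0.9 kcal/mol, which counts as about the same, while going from the gas phase to the SMD (solvation model based on density) continuum model of toluene at B3LYP-D3(BJ)/def2-SVP, in electronic energy, raises the barrier, counted from the separated molecules, by 2.0 kcal/mol.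

Where does the step lead? The path ends with a -73.9 kcal/mol reaction energy in electronic energy between the minima at the two ends of the path at B3LYP-D3(BJ)/def2-SVP in the gas phase. The same path shows a -83.9 kcal/mol reaction energy in electronic energy between the minima at the two ends of the path at ωB97M-V/def2-TZVP//B3LYP-D3(BJ)/def2-SVP in the gas phase.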